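How much does it cost an aryl radical to bite the terminal carbon of an allyl group hanging off its own ring? The step as drawn: `[CH2:6]=[CH:8]CN(C(c1cc(-c2ccc(Cl)c(O[C@@H]3CCCNC3)c2F)ccc1)=O)c1[c:4]cc(cc1CC(=O)O)F>>Fc1c(-c2cccc(C(=O)N3c4c(CC(O)=O)cc(c[c:4]4[CH2:6][CH:8]C3)F)c2)ccc(Cl)c1O[C@H]1CNCCC1`. What happens here is a closure of a six-membered ring by an aryl radical on an allyl group.

Read the drawing the way you would read any substrate. The radical carbon is C4, a ring carbon next to the ring carbon that carries the nitrogen. That nitrogen holds the ring, the allyl group and an amide carbonyl leading to the rest of the molecule. On the other side of the nitrogen-bearing ring carbon stands a side chain ending in a carboxylic acid, and a fluorine sits on the ring as well. In the allyl group, C8 is the inner alkene carbon and C6 the terminal one.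

The new bond is C6-C4. C6-C8 turns into a single bond, and the product carries its radical centre on C8.

How long is the forming bond at the transition state, and how much has the alkene stretched there? The reactant has a C6-C8 distance of 1.32 Å in the path's first minimum. The transition state has C6-C4 of length 2.31 Å in the transition structure, alongside C6-C8 measuring 1.35 Å in the transition structure. The product has a C6-C4 length of 1.51 Å at the product end of the path, alongside C6-C8 measuring 1.49 Å at the path's end.

What does that geometry cost, and where does the step come out? One word on the energies: counting starts at the minimum on the reactant side, with gas-phase electronic energy. Energies and structures were obtained with OrbMol v2, a neural network potential. The ring closure has a barrier of 4.3 kcal/mol. Next comes a -40.3 kcal/mol reaction energy between the two end minima. The path was traced from one initial conformer. The potential approximates ωB97M-V/def2-TZVPD.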